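`CC(C)[N:2]=[N+:4]=[N-:1].C/[CH:3]=[CH:7]/C=O>>CC(C)[N:2]1[N:4]=[N:1][C@@H:3](C)[C@@H:7]1C=O`

`C=CC[N:2]=[N+:4]=[N-:1].C/[CH:3]=[CH:7]/C=O>>C=CC[N:2]1[N:4]=[N:1][C@@H:3](C)[C@@H:7]1C=O`

One class holds both reactions shown: taken from left to right as drawn, either one is a 1,3-dipolar cycloaddition of an azide to an alkene.

The single change between the two structures is the group on N2: an isopropyl group in the isopropyl member, an allyl group in the allyl member. On the left-hand side of each reaction stand two molecules: an organic azide with the nitrogen chain N2, N4, N1, and an unsaturated aldehyde whose double bond C7-C3 carries the aldehyde group on C7 and a methyl group on C3. On the right-hand side stands one molecule with a ring of five atoms: N2, N4, N1, C3 and C7. In both reactions the right-hand side has two bonds that the left-hand side lacks, N2-C7 and N1-C3. No pair of atoms bonded on the left-hand side is parted on the right-hand side, yet two double bonds are gone: C7-C3 drops to a single bond, and N2-N4 drops to a single bond. The formal charges drawn on N4 and N1 are absent from the product, and C3 and C7 are drawn there as stereocentres. The changed group sits directly on an atom whose bonds change. On the left-hand side it stands on N2, the end nitrogen of the azide; on the right-hand side it stands on the ring nitrogen N2, which is bonded to C7 and N4.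

In the solvent model no structure is relaxed again: reactants and products stand as optimised in the gas phase; lower means more negative or less positive, and a lower member is named only where the two differ by more than 1.0 kcal/mol; what is compared throughout is the electronic reaction energy at B3LYP-D3(BJ)/def2-SVP; for both members the reaction energy is taken between the separate, relaxed molecules of the two sides, right-hand side less left-hand side.

The reaction energies in the gas phase are -23.6 kcal/mol (the isopropyl member) and -24.8 kcal/mol (the allyl member); the two differ by 1.2 kcal/mol, with the allyl member the lower.

For the reaction energy in a conductor-like polarizable continuum model of toluene the calculation returns -23.5 kcal/mol for the isopropyl member and -24.7 kcal/mol for the allyl member; the difference comes to 1.2 kcal/mol, and the lower value belongs to the allyl member.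

Run the allyl member's reaction forwards and the isopropyl member's backwards, on paper: the energy of that exchange is the allyl member's reaction energy less the isopropyl member's.

From the gas phase to the conductor-like model of toluene, +0.1 kcal/mol is the shift of the isopropyl member's reaction energy and +0.1 kcal/mol that of the allyl member's: the difference stays at -1.2 kcal/mol, the same to the tenth.

In this class, where 837 pairs of 758 reactions are counted, a pair's difference changes by a median of 0.3 kcal/mol, against 0.5 kcal/mol for a reaction energy alone, both as sizes; in eight pairs out of ten the change is 0.7 kcal/mol or less; of 574 pairs with a lower member in the gas phase, that member is still the lower in the conductor-like model of toluene in 541, the other one in none, and the call is too close in 33; the pairs counted for the class include this pair.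

On a further pair from this class, the difference in the conductor-like model of toluene can be put equal to the one in the gas phase, a rule that is off by 0.7 kcal/mol or less eight times out of ten; of the 574 ranked pairs the ranking survives in 541; a difference changes by 0.3 kcal/mol in the median, a reaction energy on its own shifts by 0.5 kcal/mol: more, though not twice as much; the accuracy of the continuum model is not what these counts test.

In this pair the difference is the same to the tenth at both settings, within the rule's 0.7 kcal/mol; the ranking is the same both times: the allyl member lies lower in the gas phase and in the conductor-like model of toluene.

How often such an estimate holds was counted on some computed cases of the class; for further cases it may hold less often.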